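Which groups sit on or next to the reacting atoms of `C/[N:6]=[N+:9](\C)[N-:1]C(=O)C(F)(F)F.COC(=O)O[CH:5]=[CH2:4]>>COC(=O)O[C@@H:5]1[N:6](C)[N:9](C)[N:1](C(=O)C(F)(F)F)[CH2:4]1`? The molecule on the left, `C/[N:6]=[N+:9](\C)[N-:1]C(=O)C(F)(F)F`, holds a chain of three nitrogens, N6, N9 and N1. N6 bears a methyl group and is joined by a double bond to N9. N9 bears another methyl group and the formal positive charge. N1 bears the formal negative charge and a trifluoroacetyl group: the carbonyl carbon of that group stands directly on N1, and the trifluoromethyl group stands on that carbonyl carbon.

What does the other molecule bring? In `COC(=O)O[CH:5]=[CH2:4]` a double bond joins C5 and C4. C5 carries one hydrogen and the oxygen of a methyl carbonate group. C4 is a methylene end with two hydrogens. The methyl carbonate group is the one substituent on the double bond.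

As drawn, from left to right, this step is a 1,3-dipolar cycloaddition of an azimine to an alkene.

Which atoms of the two molecules meet? The two ends of the nitrogen chain go to the two carbons of the double bond. N6-C5 forms, and it joins the nitrogen with the methyl group to the carbon with the carbonate oxygen. N1-C4 forms, and it joins the nitrogen with the trifluoroacetyl group to the methylene end. Two bonds form, and no bond breaks.

What becomes of the two double bonds? N6-N9 drops to a single bond. C5-C4 drops to a single bond. The formal charges on N9 and N1 are gone from the drawn product, where all three nitrogens are neutral.

What stands at the end of the path? The product, `COC(=O)O[C@@H:5]1[N:6](C)[N:9](C)[N:1](C(=O)C(F)(F)F)[CH2:4]1`, holds a five-membered ring of three nitrogens and two carbons. Around that ring run C5, N6, N9, N1 and C4, and C4 closes back onto C5. Each group stays on its atom: a methyl group on N6, a methyl group on N9, the trifluoroacetyl group on N1 and the carbonate oxygen on C5. C5 keeps its one hydrogen and is drawn with one configuration, and C4 stays a methylene group.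

The transition state of this step has the endo shape. How far have N6-C5 and N1-C4 come at its saddle point?

Counted from the complex of the two partners, the energies are electronic, at B3LYP-D3(BJ)/def2-SVP in the gas phase; how far a bond has come is measured by the share made of its change in Wiberg bond order from end to end of the path. 18.4 kcal/mol up to the saddle point, -32.1 kcal/mol from end to end of the path. The saddle point in numbers: N6-C5 2.10 Å (bond order 0.41) and N1-C4 2.04 Å (bond order 0.42). The 45 steps of its class, computed alike, have a median of 39% for how far the two forming bonds have come at the saddle point, and eight of ten lie between 35% and 41%; here it is 41% on the mean: this step lies at the upper edge of that span, within a point of its end. Halved at the median of their reaction energies, -26.9 kcal/mol, these steps show a median of 38% at the saddle points of the more downhill half and of 40% in the other half: in this class the bonds have come less far at the saddle points of the more downhill steps; this step is of the more downhill half. Its class beside two others computed alike, in the order of their median reaction energies; each gives that median and the median of how far the bonds have come at the saddle points: a 1,3-dipolar cycloaddition of a nitrile sulfide to an alkene, 410 steps: -33.6 kcal/mol, 27%; this step's class, 45 steps: -26.9 kcal/mol, 39%; a [1,7]-sigmatropic hydrogen shift, 67 steps: -3.7 kcal/mol, 49%. Eight of ten or more of the steps of this step's class keep within 4 points of its median; allow for as much on a next step of the class; less far the more downhill that next step is. On the same geometries the more reliable ωB97M-V/def2-TZVP gives this step a barrier of 26.0 kcal/mol. At ωB97M-V/def2-TZVP the median reaction energy for the 1,3-dipolar cycloaddition of a nitrile sulfide to an alkene would be about -44 kcal/mol in place of -33.6 kcal/mol.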